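Notes to self on a fork that is a matter of approach, with the bond list identical on both sides. The starting structures are the same for both paths: the diene `FC(F)(F)/[CH:7]=[CH:3]/[CH:6]=[CH2:9]`, which carries a trifluoromethyl group on C7, and the alkene `N#C/[CH:1]=[CH:2]\C#N`, which has one cyano group on C1 and one on C2. The full labelled reaction for one of the paths is `FC(F)(F)/[CH:7]=[CH:3]/[CH:6]=[CH2:9].N#C/[CH:1]=[CH:2]\C#N>>N#C[C@H:1]1[CH2:9][CH:6]=[CH:3][C@@H:7](C(F)(F)F)[C@H:2]1C#N`.

Reading the drawn structures: C9-C1 forms and C7-C2 forms, two new bonds, and they close a six-membered carbon ring. C9 is the unsubstituted methylene end of the diene. C7 is the end with the trifluoromethyl group. Within the diene, C6-C3 rises to a double bond, while C9-C6 drops to a single bond and C3-C7 drops to a single bond. In the alkene, C1-C2 drops to a single bond. Both paths go through a ring of six reacting atoms at the saddle point. What differs is the name of the approach, endo or exo, and with it the configuration at C7 relative to C1 and C2 in the product: the endo product is `N#C[C@@H]1[C@H](C(F)(F)F)C=CC[C@@H]1C#N`, the exo product is `N#C[C@H]1[C@@H](C#N)CC=C[C@@H]1C(F)(F)F`.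

Questions to carry through. How long are the two new bonds at each saddle point? Has one of them come further than the other? Where along the path does each saddle point sit? How high is each barrier from the common zero, and how wide is the gap?

Endo path, geometry. In the optimised structure, C9-C1 at the endo transition state, 2.21 Å, is shorter than C7-C2, 2.28 Å. Distance is one measure, bond order another, and for that one convention is needed: bond orders are Wiberg bond orders in the IAO basis, at B3LYP-D3(BJ)/def2-SVP. By that measure, at the endo transition state, C9-C1 and C7-C2 are about equally far along.

Exo path, geometry. Here C9-C1 at the exo transition state, 2.20 Å, is shorter than C7-C2, 2.32 Å. On progress, C9-C1 and C7-C2 are about equally far along at the exo transition state.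

As for the position of the saddle points on their paths, the transition state is early in both paths.

Now the energies, and the convention for them: what follows is electronic energy at ωB97M-V/def2-TZVP on geometries from B3LYP-D3(BJ)/def2-SVP in the gas phase wherever nothing else is named, with each barrier counted from the separated molecules. Both barriers share the same zero, the two separated reactants. According to the calculation, going from the endo path to the exo path raises the barrier in electronic energy above the separated molecules at ωB97M-V/def2-TZVP//B3LYP-D3(BJ)/def2-SVP in the gas phase by 1.2 kcal/mol, from 19.5 kcal/mol to 20.7 kcal/mol. The verdict from these two barriers: the endo path is favoured over the exo path, of the paths computed.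

What sets the two saddle points apart? Start with what they share: the two paths are about the same in the C9-C1 distance, the mean share of their change in bond order that the two forming bonds have made and the synchronicity, all at the transition state. That leaves the bond at the trifluoromethyl end to look at. Side by side, C7-C2 at the exo transition state, 2.32 Å, is longer than that bond at the endo transition state, 2.28 Å.

What about the product side? For the two cyclohexenes, the reaction energy in electronic energy between the separate, relaxed molecules of the two sides at ωB97M-V/def2-TZVP//B3LYP-D3(BJ)/def2-SVP in the gas phase on the endo path, -46.2 kcal/mol, is higher than that on the exo path, -48.0 kcal/mol. Worth keeping this next to the barriers when I come back to these notes.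

A final check, on the barriers at the level of the geometries themselves: the barrier in electronic energy above the separated molecules at B3LYP-D3(BJ)/def2-SVP in the gas phase on the exo path, 14.2 kcal/mol, is higher than that on the endo path, 13.0 kcal/mol.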